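`C[C:2]([CH:8]=[CH2:1])=[CH2:5].O=[N+]([O-])[CH:7]=[CH2:6]`

What does swapping the methyl group on C2 for a cyano group do to this ring closure, and where at the transition state does the swap leave a mark?

I start from the structures. The methyl member is `C[C:2]([CH:8]=[CH2:1])=[CH2:5].O=[N+]([O-])[CH:7]=[CH2:6]>>C[C:2]1=[CH:8][CH2:1][C@H:7]([N+](=O)[O-])[CH2:6][CH2:5]1`. The cyano member is `N#C[C:2]([CH:8]=[CH2:1])=[CH2:5].O=[N+]([O-])[CH:7]=[CH2:6]>>N#C[C:2]1=[CH:8][CH2:1][C@@H:7]([N+](=O)[O-])[CH2:6][CH2:5]1`. The diene is `[CH2:1]=[CH:8][C:2](=[CH2:5])C` in one case and `[CH2:1]=[CH:8][C:2](=[CH2:5])C#N` in the other. The nitroalkene `[CH2:6]=[CH:7][N+](=O)[O-]` is common to both. I read off what has to happen. C1-C7 forms. C5-C6 forms. The product holds a ring of six atoms.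

Where does the varied group sit? It sits on C2. C2 takes no new bond itself. Its neighbour C5 does. I note that C1 is two atoms further along the diene chain.

My questions are these. How high is each barrier? Which new bond has come further in each member? Which charges on the reacting atoms differ?

I need an energy now, and I fix the convention: energies are given in electronic energy at ωB97M-V/def2-TZVP//B3LYP-D3(BJ)/def2-SVP in the gas phase, unless something else is named, and a barrier is counted from the separated molecules. The calculation finds that from the methyl member to the cyano member the barrier in electronic energy above the separated molecules at ωB97M-V/def2-TZVP//B3LYP-D3(BJ)/def2-SVP in the gas phase goes up by 1.6 kcal/mol, from 14.5 kcal/mol to 16.1 kcal/mol.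

Now the transition states, both endo. Before any word on bonds and charges, a definition: by bond order is meant the Wiberg bond order in the IAO basis, by charge the IAO charge, at B3LYP-D3(BJ)/def2-SVP.

I take C5-C6 against C1-C7. C5 stands next to the varied group. For the methyl case, at the transition state of the methyl member, C1-C7 is less advanced than C5-C6. Turning to the other diene, C5-C6 is further along than C1-C7 at the transition state of the cyano member. As for the place along the path, the transition state is early in both members.

Next the charge on C5 itself. In the computed structures the charge on C5 at the transition state of the methyl member, -0.26 e, is more negative than that at the transition state of the cyano member, -0.23 e. Then C7, the carbon that bears the nitro group: the charge on C7 at the transition state of the methyl member, -0.13 e, is more negative than that at the transition state of the cyano member, -0.10 e. For the remaining descriptors, the two members are about the same in the mean share of their change in bond order that the two forming bonds have made, the charge on C1, the charge on C6 and the synchronicity, all at the transition state.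

Where does the step end? On that point the reaction energy in electronic energy between the separate, relaxed molecules of the two sides at ωB97M-V/def2-TZVP//B3LYP-D3(BJ)/def2-SVP in the gas phase for the methyl member, -51.3 kcal/mol, and that for the cyano member, -51.5 kcal/mol, are about the same.

One check is left, the barriers at the level of the geometries: the barrier in electronic energy above the separated molecules at B3LYP-D3(BJ)/def2-SVP in the gas phase for the cyano member, 8.4 kcal/mol, is higher than that for the methyl member, 6.9 kcal/mol.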